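`CO[C:5]1=[C:8](C=O)[CH2:9][S:3](=O)(=O)[CH2:7]1>>CO[C:5]([C:8](C=O)=[CH2:9])=[CH2:7].O=[S:3]=O`

`CO[C:5]1=[C:8](F)[CH2:9][S:3](=O)(=O)[CH2:7]1>>CO[C:5]([C:8](F)=[CH2:9])=[CH2:7].O=[S:3]=O`

One class holds both reactions shown: taken from left to right as drawn, either one is a cheletropic loss of sulfur dioxide from a 3-sulfolene to a diene.

Both members start from the same five-membered ring, built from one sulfur atom and four carbons, with two oxygens on the sulfur and a methoxy group on one ring carbon. In the labels of the drawing, the methoxy group stands on C5, C5 is doubly bonded to C8, and the methylene carbons C7 and C9 link C5 and C8 to S3. Each right-hand side holds two separate molecules: sulfur dioxide, made up of S3 and its two oxygens, and an open-chain diene whose methylene ends are C7, on C5, and C9, on C8. The same bonds change in both members. C9-S3 breaks and C7-S3 breaks. C9-C8 rises to a double bond, C5-C7 rises to a double bond, and C8-C5 drops to a single bond. The one group that is changed stands on C8: a formyl group in the formyl member, a fluorine atom in the fluoro member. The group is thus attached directly to an atom whose bonds change, on each side of the reaction. On the left-hand side C8 is next to C9, which is bonded to S3; on the right-hand side C8 lies between C9 and C5 in the diene.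

Structures are not part of the comparison: reactants and products are those optimised at B3LYP-D3(BJ)/def2-SVP for both levels; the reaction energies compared are electronic ones, for the gas phase; lower means further towards the negative; at 1.0 kcal/mol or less apart, two reaction energies are too close to call; one definition serves both members: right-hand side less left-hand side, taken between the separate, relaxed molecules of the two sides.

The formyl member's reaction energy at B3LYP/def2-SVP amounts to 0.5 kcal/mol, the fluoro member's to -7.0 kcal/mol: the fluoro member is lower in reaction energy by 7.5 kcal/mol.

At B3LYP-D3(BJ)/def2-SVP the formyl member shows a reaction energy of 7.1 kcal/mol, the fluoro member one of -0.6 kcal/mol: the fluoro member is lower in reaction energy by 7.7 kcal/mol.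

Run the fluoro member's reaction forwards and the formyl member's backwards, on paper: the energy of that exchange is the fluoro member's reaction energy less the formyl member's.

The step from B3LYP/def2-SVP to B3LYP-D3(BJ)/def2-SVP changes the reaction energy of the formyl member by +6.6 kcal/mol and that of the fluoro member by +6.4 kcal/mol; that takes the difference from -7.5 kcal/mol to -7.7 kcal/mol: a change of 0.2 kcal/mol.

In this class, where 397 pairs of 293 reactions are counted, this change of level shifts a reaction energy by 7.8 kcal/mol and the difference within a pair by 0.3 kcal/mol, median sizes; in eight pairs out of ten the difference changes by at most 0.9 kcal/mol; of 300 pairs with a lower member at B3LYP/def2-SVP, that member is still the lower at B3LYP-D3(BJ)/def2-SVP in 284, the other one in none, and the call is too close in 16; this pair is part of that count.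

If the pair is a new one of this class, the difference at B3LYP/def2-SVP serves as the estimate at B3LYP-D3(BJ)/def2-SVP, to within 0.9 kcal/mol eight times out of ten; the ranking is kept in 284 of 300 ranked pairs; one reaction energy alone shifts by 7.8 kcal/mol in the median, at least double the 0.3 kcal/mol of a difference; the 0.9 kcal/mol reflects how the differences scatter, not how accurate either level is.

Carried over unchanged, this pair's difference would be off by 0.2 kcal/mol, within the 0.9 kcal/mol allowed; and the fluoro member keeps the lower reaction energy from B3LYP/def2-SVP to B3LYP-D3(BJ)/def2-SVP.

How often such an estimate holds was counted on some computed cases of the class; for further cases it may hold less often.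

Oxidised sulfur needs a larger basis than def2-SVP. On the same geometries the more reliable ωB97M-V/def2-TZVP gives reaction energies of +16.5 kcal/mol for the formyl member and +9.5 kcal/mol for the fluoro member. In electronic energy the step for the fluoro member is therefore uphill, not downhill.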